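Bonds that change in `O=[S:2]1(=O)[CH2:5][CH:3]=[CH:6][C@H:7]1F>>O=[S:2]=O.F/[CH:7]=[CH:6]\[CH:3]=[CH2:5]`: C5-S2 breaks, C7-S2 breaks, C5-C3 rises to a double bond, C6-C7 rises to a double bond, and C3-C6 drops to a single bond. No bond forms between atoms that were apart; the three carbon-carbon changes are changes of order inside a chain that stays connected.

Reading the reactant `O=[S:2]1(=O)[CH2:5][CH:3]=[CH:6][C@H:7]1F`: a five-membered ring made of S2, C5, C3, C6 and C7. S2 carries two oxygens, double-bonded as drawn, and is joined to both ends of the carbon chain. C5 is a methylene group. C7 carries the fluorine and one hydrogen, and it is the ring's one stereocentre. C3 and C6 are the alkene carbons, joined by the ring's only carbon-carbon double bond.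

Note to self: both breaking bonds end at S2, so S2 leaves with its two oxygens as sulfur dioxide, `O=[S:2]=O`, and the four carbons stay behind as one chain, C5, C3, C6, C7, in the diene `[CH2:5]=[CH:3]/[CH:6]=[CH:7]\F`. This is a cheletropic extrusion: one atom loses two of its bonds in the same step. Electron bookkeeping: the two carbon-sulfur sigma pairs and the pi pair of C3-C6 are the six electrons to reassign. They end up as the pi pairs of C5-C3 and C6-C7 and a lone pair on S2. The two ends of the chain differ as drawn: C5 is a plain methylene and C7 has the fluorine, so the two carbon-sulfur bonds are different bonds. In the diene C7 is an alkene carbon, drawn with its fluorine on the same side of C6-C7 as C3.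

How high is the saddle point for this step?

No structure was relaxed in a solvent: each number there rests on single points at the gas-phase geometries and is set against the gas phase; energies are electronic, at B3LYP-D3(BJ)/def2-SVP, the barrier counted from the minimum at the reactant end of the path; 0.5 kcal/mol or less counts as about the same. The calculation finds a barrier of 17.5 kcal/mol in the gas phase for this loss of S2 from the ring. C7 keeps its fluorine and C5 its two hydrogens throughout the step. With the conductor-like model, acetonitrile raises the barrier by 1.8 kcal/mol; toluene raises it by 1.1 kcal/mol. With SMD, acetonitrile raises the barrier by 1.9 kcal/mol; toluene raises it by 0.8 kcal/mol. The conductor-like model and SMD lie within 0.5 kcal/mol of each other in the barrier, for each solvent. The charges are IAO charges. The labelled atoms are S2, C5, C3, C6 and C7, the ring atoms of the drawn reactant: at them C5-S2 and C7-S2 break, C5-C3 and C6-C7 each rise to a double bond, and C3-C6 drops to a single bond. Signs aside, the labelled atoms bear 0.35 e less charge at the transition state than at the reactant end of the path. Take 100 steps computed alike whose labelled atoms bear over 0.10 e less charge, signs aside, at the transition state: acetonitrile in the conductor-like model lowers the barrier in 31 of them, leaves it about the same in 36 and raises it in 33; this step is among the 33 with the higher barrier; in SMD acetonitrile raises this step's barrier. On the same geometries the more reliable ωB97M-V/def2-TZVP gives this step a gas-phase barrier of 31.9 kcal/mol.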